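The bonds that have to be made and broken are read off this drawing: `Fc1ccc([C:9]#[N+:5][CH2-:2])cc1.C[C:1]#[C:4]c1ccco1>>C[C:1]1=[C:4](c2ccco2)[CH2:2][N:5]=[C:9]1c1ccc(F)cc1`. As drawn, from left to right, this step is a 1,3-dipolar cycloaddition of a nitrile ylide to an alkyne.

Two bonds form: C9-C1 and C2-C4. Nothing in the drawing breaks outright; C1-C4 is a triple bond in the alkyne and a double bond in the product. The nitrile ylide is a chain of three heavy atoms, C9, N5 and C2. C9 carries the fluorophenyl group, with the fluorine para to C9, and has a triple bond to N5, which bears a formal positive charge. C2 is a methylene end with a formal negative charge, and it hangs on N5 by a single bond. The alkyne has two different ends: C1 carries a methyl group, and C4 carries a furan ring, joined through the ring carbon next to the furan oxygen. The pairing in the drawing is definite. C9, with the fluorophenyl group, meets C1, with the methyl group, and the methylene carbon C2 meets C4, with the furan ring.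

The product has a new five-membered ring of four carbons and one nitrogen, and it has no formal charges. C2 is still a methylene group, now sitting between C4 and N5, and N5 has a double bond to C9. The methyl group and the furan ring sit on the two ends of the new ring's carbon-carbon double bond.

Electronic energies in the gas phase, barriers from the separated molecules; both levels on geometries from B3LYP-D3(BJ)/def2-SVP. From B3LYP/def2-SVP to B3LYP-D3(BJ)/def2-SVP this step's barrier goes from 13.0 kcal/mol to 5.5 kcal/mol: by -7.5 kcal/mol. Over 31 steps of the class, computed alike, that change has a median of -6.4 kcal/mol; its middle eight tenths run from -11.5 kcal/mol to -5.6 kcal/mol: this step lies inside that span. The barrier at B3LYP/def2-SVP with the class's median added came within 5.1 kcal/mol of the barrier at B3LYP-D3(BJ)/def2-SVP in eight of ten or more of these steps: allow for as much on a next step of the class. This step's own sum, 6.6 kcal/mol, misses its barrier at B3LYP-D3(BJ)/def2-SVP by 1.1 kcal/mol: within the allowance; with nothing added the two barriers lie 7.5 kcal/mol apart; this step is one of the 31 steps counted.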